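Start with the groups on the reacting atoms in `O=c1o[c:6](-c2ccccc2)[cH:2][cH:7][cH:4]1.CC(=O)[C:8]#[CH:5]>>CC(=O)[C:8]1=[CH:5][C@@:6]2(c3ccccc3)OC(=O)[C@@H:4]1[CH:7]=[CH:2]2`. On the left, C6 carries the phenyl group and is bonded to the ring oxygen, while C4 is bonded to the ring carbonyl carbon. In the alkyne, C8 carries the acetyl group and C5 carries a hydrogen. What must change? C4-C8 forms and C6-C5 forms, C8-C5 drops from a triple to a double bond, C6-C2 and C4-C7 drop to single bonds, and C7-C2 rises to a double bond, so the ring oxygen and the carbonyl carbon end up as a bridge between C4 and C6.

As drawn, from left to right, this step is a Diels-Alder reaction of a 2-pyrone with an alkyne.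

How high should the barrier be? The forecaster reasoned that the delocalization of the ring would have to be disrupted. It also judged that the alkyne would be a somewhat reluctant partner, even with its ketone. The forecaster expected a match between the oxygen and phenyl end and the ketone end to lower that cost, but that pairing is mistaken: as drawn, C6 bonds to C5, not to the ketone end C8. And what should the whole step release? The forecaster reasoned that turning two pi bonds into two sigma bonds would pay well, and it expected the lost delocalization and the bridged lactone to count against that gain.

Now you need a convention. From here on, energies are given in electronic energy at ωB97M-V/def2-TZVP//B3LYP-D3(BJ)/def2-SVP in the gas phase, unless something else is named, and a barrier is counted from the separated molecules. Your starting point is a barrier in electronic energy above the separated molecules at ωB97M-V/def2-TZVP//B3LYP-D3(BJ)/def2-SVP in the gas phase that comes to 18.5 kcal/mol. As for the height of this climb, the blind forecast of 24.0 kcal/mol for the barrier in electronic energy above the separated molecules at ωB97M-V/def2-TZVP//B3LYP-D3(BJ)/def2-SVP in the gas phase lies 5.5 kcal/mol over the calculated value.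

What happens when the vibrations enter? Next comes a barrier in electronic energy with zero-point energy above the separated molecules at ωB97M-V/def2-TZVP//B3LYP-D3(BJ)/def2-SVP in the gas phase that comes to 19.3 kcal/mol. Going from electronic energy to electronic energy with zero-point energy at B3LYP-D3(BJ)/def2-SVP in the gas phase moves the barrier, counted from the separated molecules, by 0.8 kcal/mol, which counts as about the same. Then you reach a barrier in enthalpy above the separated molecules at ωB97M-V/def2-TZVP//B3LYP-D3(BJ)/def2-SVP in the gas phase that comes to 18.7 kcal/mol. Going from electronic energy to enthalpy at B3LYP-D3(BJ)/def2-SVP in the gas phase moves the barrier, counted from the separated molecules, by 0.2 kcal/mol, which counts as about the same.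

And free energy? Here you meet a barrier in free energy (harmonic, 1 atm) above the separated molecules at ωB97M-V/def2-TZVP//B3LYP-D3(BJ)/def2-SVP in the gas phase that comes to 33.4 kcal/mol. Going from electronic energy to free energy (harmonic, 1 atm) at B3LYP-D3(BJ)/def2-SVP in the gas phase raises the barrier, counted from the separated molecules, by 14.9 kcal/mol.

Now the soft vibrations. The treatment of low modes after Grimme places each vibration's entropy between that of a harmonic oscillator and that of a free rotor, closer to the rotor the softer the vibration, and it leaves zero-point energy and enthalpy harmonic. With that treatment you get a barrier in free energy (low modes after Grimme, 1 atm) above the separated molecules at ωB97M-V/def2-TZVP//B3LYP-D3(BJ)/def2-SVP in the gas phase that comes to 33.8 kcal/mol.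

Which standard state are you using? The other choice brings a barrier in free energy (harmonic, 1 M) above the separated molecules at ωB97M-V/def2-TZVP//B3LYP-D3(BJ)/def2-SVP in the gas phase that comes to 31.5 kcal/mol. Its counterpart is a barrier in free energy (low modes after Grimme, 1 M) above the separated molecules at ωB97M-V/def2-TZVP//B3LYP-D3(BJ)/def2-SVP in the gas phase that comes to 31.9 kcal/mol.

Where does the step lead? The path ends with a -32.5 kcal/mol reaction energy in electronic energy between the minima at the two ends of the path at ωB97M-V/def2-TZVP//B3LYP-D3(BJ)/def2-SVP in the gas phase. The geometry level has a -26.7 kcal/mol reaction energy in electronic energy between the minima at the two ends of the path at B3LYP-D3(BJ)/def2-SVP in the gas phase. The calculation also reaches a -41.0 kcal/mol reaction energy in electronic energy between the separate, relaxed molecules of the two sides at ωB97M-V/def2-TZVP//B3LYP-D3(BJ)/def2-SVP in the gas phase. The blind forecast of -22.0 kcal/mol for the reaction energy in electronic energy between the separate, relaxed molecules of the two sides at ωB97M-V/def2-TZVP//B3LYP-D3(BJ)/def2-SVP in the gas phase lies 19.0 kcal/mol over the calculated value.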